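Let us start with what we can read off the board. In the ring of `CO[c:7]1[cH:5][cH:6]c(=O)o[cH:4]1` the methoxy group sits on C7, and C7 is bonded to C4 and to C5. C4 carries a hydrogen and is joined to the ring oxygen. C6 carries a hydrogen and is joined to the carbonyl carbon. The partner `C[C:1]#[C:9]C` has a methyl group on each of its alkyne carbons, C1 and C9. We write the step out: `CO[c:7]1[cH:5][cH:6]c(=O)o[cH:4]1.C[C:1]#[C:9]C>>CO[C:7]1=[CH:5][C@@H:6]2C(=O)O[C@H:4]1[C:9](C)=[C:1]2C`. As drawn, from left to right, this step is a Diels-Alder reaction of a 2-pyrone with an alkyne.

Two bonds form, C6-C1 and C4-C9. C5-C7 rises to a double bond. C6-C5 drops to a single bond, C7-C4 drops to a single bond, and C1-C9 drops from a triple to a double bond.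

What would one expect from these structures? The forecaster reasoned that a pyrone would be a reluctant diene. It reasoned that the methoxy group on C7 would help against an electron-poor dienophile, and it judged the match with an unactivated alkyne to be poor. The forecaster argued that the linear alkyne would have to bend on the way up. It concluded that these points would push the barrier above that of an activated pair. The forecaster reasoned that two new carbon-carbon bonds for two pi bonds given up would pay for the step. It expected the pyrone penalty to cut into that gain and still leave the step downhill.

Now we turn to the energies. From here on, barriers are counted from the separated molecules; unless something else is named they are given in electronic energy, in the gas phase, at ωB97M-V/def2-TZVP//B3LYP-D3(BJ)/def2-SVP. For the climb itself the calculation finds a 23.6 kcal/mol barrier in electronic energy above the separated molecules at ωB97M-V/def2-TZVP//B3LYP-D3(BJ)/def2-SVP in the gas phase. The blind forecast of 31.0 kcal/mol for the barrier in electronic energy above the separated molecules at ωB97M-V/def2-TZVP//B3LYP-D3(BJ)/def2-SVP in the gas phase came out 7.4 kcal/mol too high.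

Where does the count begin? We can start from the separated molecules, or from the complex of the two partners. The complex as zero brings a 25.8 kcal/mol barrier in electronic energy above the complex of the two partners at ωB97M-V/def2-TZVP//B3LYP-D3(BJ)/def2-SVP in the gas phase. We can ask the same question of the level that made the geometries. There, counted from the complex of the two partners the barrier in electronic energy at B3LYP-D3(BJ)/def2-SVP in the gas phase is 4.9 kcal/mol higher than counted from the separated molecules. One caution: in a basis of this size each partner borrows the other's basis functions once the two are close, which lowers the complex and the transition state by a few kcal/mol against the separated molecules (basis-set superposition).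

Next we hold the structures fixed and change the method alone. With the saddle point and the minima on both sides kept as optimised at B3LYP-D3(BJ)/def2-SVP, the barrier in electronic energy above the separated molecules in the gas phase comes to 19.2 kcal/mol at B3LYP-D3(BJ)/def2-SVP, 18.2 kcal/mol at B3LYP-D3(BJ)/6-31G(d), 21.1 kcal/mol at M06-2X/6-31G(d) and 23.6 kcal/mol at ωB97M-V/def2-TZVP. We take a change of basis set to begin with. Set against B3LYP-D3(BJ)/def2-SVP, B3LYP-D3(BJ)/6-31G(d)//B3LYP-D3(BJ)/def2-SVP moves the barrier, counted from the separated molecules, by 1.0 kcal/mol, which counts as about the same, both in electronic energy in the gas phase. Then the functional changes. Set against B3LYP-D3(BJ)/def2-SVP, M06-2X/6-31G(d)//B3LYP-D3(BJ)/def2-SVP raises the barrier, counted from the separated molecules, by 1.9 kcal/mol, both in electronic energy in the gas phase.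

Where does the step lead? The step ends at a reaction energy of -43.2 kcal/mol in electronic energy between the separate, relaxed molecules of the two sides at ωB97M-V/def2-TZVP//B3LYP-D3(BJ)/def2-SVP in the gas phase. The blind forecast of -20.0 kcal/mol for the reaction energy in electronic energy between the separate, relaxed molecules of the two sides at ωB97M-V/def2-TZVP//B3LYP-D3(BJ)/def2-SVP in the gas phase came out 23.2 kcal/mol too high. The path closes on a reaction energy of -41.0 kcal/mol in electronic energy between the minima at the two ends of the path at ωB97M-V/def2-TZVP//B3LYP-D3(BJ)/def2-SVP in the gas phase. We note a reaction energy of -35.2 kcal/mol in electronic energy between the minima at the two ends of the path at B3LYP-D3(BJ)/def2-SVP in the gas phase.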